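How high is the barrier for this step, and which of its many numbers should I quote?

Let us take that patiently, starting with the drawing. Here is the step as drawn: `CO[C:11]1=[CH:9][C@H:5]2[CH:4]=[C:1](C(F)(F)F)[C@@H:6]1[C:2](=O)[O:10]2>>O=[C:2]=[O:10].CO[c:11]1[cH:6][c:1](C(F)(F)F)[cH:4][cH:5][cH:9]1`. The bridge to watch runs from C6 through the carbonyl carbon C2 and the oxygen O10 to C5. The methoxy group sits on C11 and the trifluoromethyl group sits on C1, and both of these carbons are bonded to C6. C4 and C1 share a double bond, as do C11 and C9. C6-C2 breaks and C5-O10 breaks. The two bridge atoms leave with their carbonyl oxygen as carbon dioxide, and the remaining ring atoms form the benzene ring of the product.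

The step drawn here, read from left to right, is a retro-Diels-Alder loss of carbon dioxide from the bicyclic adduct of a 2-pyrone and an alkyne.

The forecaster reasoned that both bonds would break in a single transition state. It reasoned that the methoxy group would donate into the forming ring and lower the barrier. It judged that the trifluoromethyl group should have a small effect. The forecaster thought that the transition state would already have much of the new ring's gain. The forecaster expected the reaction energy to be negative. It reasoned that the new ring and carbon dioxide would outweigh the two lost sigma bonds.

Now to the height itself. As a convention, energies are given in electronic energy at ωB97M-V/def2-TZVP//B3LYP-D3(BJ)/def2-SVP in the gas phase, unless something else is named, and a barrier is counted from the reactant at its lowest located minimum. The calculation finds a barrier of 19.6 kcal/mol in electronic energy above the reactant at its lowest located minimum at ωB97M-V/def2-TZVP//B3LYP-D3(BJ)/def2-SVP in the gas phase. The blind forecast of 26.0 kcal/mol for the barrier in electronic energy above the reactant at its lowest located minimum at ωB97M-V/def2-TZVP//B3LYP-D3(BJ)/def2-SVP in the gas phase was 6.4 kcal/mol too high.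

This electronic figure is the first of the numbers you asked about. Next we change the kind of energy and keep the structures. Include zero-point energy and you have a barrier of 18.0 kcal/mol in electronic energy with zero-point energy above the reactant at its lowest located minimum at ωB97M-V/def2-TZVP//B3LYP-D3(BJ)/def2-SVP in the gas phase. Then comes a barrier of 18.1 kcal/mol in enthalpy above the reactant at its lowest located minimum at ωB97M-V/def2-TZVP//B3LYP-D3(BJ)/def2-SVP in the gas phase. The harmonic treatment gives a barrier of 17.7 kcal/mol in free energy (harmonic, 1 atm) above the reactant at its lowest located minimum at ωB97M-V/def2-TZVP//B3LYP-D3(BJ)/def2-SVP in the gas phase. Counting the low modes after Grimme gives a barrier of 17.8 kcal/mol in free energy (low modes after Grimme, 1 atm) above the reactant at its lowest located minimum at ωB97M-V/def2-TZVP//B3LYP-D3(BJ)/def2-SVP in the gas phase.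

The standard state fixes the concentration at which every species of a free energy is counted, for dissolved species a molar concentration and not a gas pressure. That change gives a barrier of 17.7 kcal/mol in free energy (harmonic, 1 M) above the reactant at its lowest located minimum at ωB97M-V/def2-TZVP//B3LYP-D3(BJ)/def2-SVP in the gas phase. For the low modes after Grimme the answer is a barrier of 17.8 kcal/mol in free energy (low modes after Grimme, 1 M) above the reactant at its lowest located minimum at ωB97M-V/def2-TZVP//B3LYP-D3(BJ)/def2-SVP in the gas phase.

Now we keep the kind of energy and change the method instead. Keeping the structures of the saddle point and of the minima on both sides as B3LYP-D3(BJ)/def2-SVP gave them, the barrier in electronic energy above the reactant at its lowest located minimum in the gas phase is 14.8 kcal/mol at B3LYP-D3(BJ)/def2-SVP, 13.3 kcal/mol at B3LYP-D3(BJ)/def2-TZVP, 20.3 kcal/mol at M06-2X/6-311+G(d,p), 17.3 kcal/mol at PBE0-D3(BJ)/def2-TZVP and 19.6 kcal/mol at ωB97M-V/def2-TZVP. Each of these can also be set against the geometry's own level. In electronic energy in the gas phase, the change from B3LYP-D3(BJ)/def2-SVP to B3LYP-D3(BJ)/def2-TZVP//B3LYP-D3(BJ)/def2-SVP lowers the barrier, counted from the reactant at its lowest located minimum, by 1.5 kcal/mol. In electronic energy in the gas phase, the change from B3LYP-D3(BJ)/def2-SVP to PBE0-D3(BJ)/def2-TZVP//B3LYP-D3(BJ)/def2-SVP raises the barrier, counted from the reactant at its lowest located minimum, by 2.5 kcal/mol. In electronic energy in the gas phase, the change from B3LYP-D3(BJ)/def2-SVP to M06-2X/6-311+G(d,p)//B3LYP-D3(BJ)/def2-SVP raises the barrier, counted from the reactant at its lowest located minimum, by 5.5 kcal/mol.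

Now to where the step leads. The path ends with a reaction energy in electronic energy between the minima at the two ends of the path at ωB97M-V/def2-TZVP//B3LYP-D3(BJ)/def2-SVP in the gas phase that comes to -50.7 kcal/mol. The geometry's own level has a reaction energy in electronic energy between the minima at the two ends of the path at B3LYP-D3(BJ)/def2-SVP in the gas phase that comes to -55.5 kcal/mol. The last figure is a reaction energy in electronic energy between the separate, relaxed molecules of the two sides at ωB97M-V/def2-TZVP//B3LYP-D3(BJ)/def2-SVP in the gas phase that comes to -42.7 kcal/mol. The blind forecast of -40.0 kcal/mol for the reaction energy in electronic energy between the separate, relaxed molecules of the two sides at ωB97M-V/def2-TZVP//B3LYP-D3(BJ)/def2-SVP in the gas phase was 2.7 kcal/mol too high.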